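`[CH:5]#[N+:2][NH-:9].N#CC/[N:4]=[CH:8]/c1ccccc1`

The bonds to be made are C5-N4 and N9-C8, in the reaction `[CH:5]#[N+:2][NH-:9].N#CC/[N:4]=[CH:8]/c1ccccc1>>N#CC[N:4]1[CH:5]=[N:2][NH:9][C@H:8]1c1ccccc1`. The step drawn here, read from left to right, is a 1,3-dipolar cycloaddition of a nitrile imine to an imine.

The nitrile imine is a chain of three atoms: C5, N2 and N9. C5 is a carbon with one hydrogen, tied to N2 by a triple bond. N2 carries the formal positive charge and has no hydrogen. N9 carries the formal negative charge and one hydrogen, and is joined to N2 by a single bond. The imine brings a double bond between N4 and C8. N4 bears a cyanomethyl group, a methylene with a cyano group on it. C8 bears one hydrogen and a phenyl group. In the product, N4-C8 drops to a single bond and C5-N2 is drawn as a double bond. Both formal charges are gone from the product. The product's ring has five members: N4, C5, N2, N9 and C8. C8 is a stereocentre in the product, drawn with one configuration.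

Nothing was optimised in a solvent model: the gas-phase geometries are kept, and the energy in such a model is computed on them as they are; the level is B3LYP-D3(BJ)/def2-SVP throughout, and the kind of energy is electronic; the zero of every barrier is the separated molecules. In a conductor-like polarizable continuum model of acetonitrile this step's barrier is 5.3 kcal/mol; in the SMD (solvation model based on density) continuum model of acetonitrile it is 4.1 kcal/mol; that makes a shift of -1.2 kcal/mol. Taking the 38 counted steps of the class together, this change of model moves the barrier by -0.9 kcal/mol in the median; -1.5 kcal/mol to -0.3 kcal/mol covers eight of ten steps; this step, itself counted, lies within that span. When a further step of the class is taken up, the estimate of the barrier in the SMD model of acetonitrile is the value in the conductor-like model of acetonitrile less 0.9 kcal/mol, the margin being 0.6 kcal/mol, the span's greatest distance from the median; no error of a continuum model is in that margin, only the spread of the shift; with 0.6 kcal/mol of margin on 0.9 kcal/mol, eight cases of ten share the sign of the shift, while its size runs from -1.5 kcal/mol to -0.3 kcal/mol. With this step's own numbers the rule reads 5.3 kcal/mol less 0.9 kcal/mol, or 4.4 kcal/mol, while the SMD model of acetonitrile gives 4.1 kcal/mol, so that 0.3 kcal/mol lies between the two, inside the margin; had nothing been taken off, 1.2 kcal/mol would lie between the two.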